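The bonds to be made and broken stand in the labels of this reaction: `C[C:3](C[CH:1]([C:8](C)=O)[NH2:7])=[O:6]>>[H]/[N:7]=[CH:1]/C[C:3](C)([OH:6])[C:8](C)=O`. A class here gathers steps in which the same bonds change; in this step a carbon-carbon bond forms, a hydrogen-oxygen bond forms, a carbon-carbon bond breaks, a hydrogen-nitrogen bond breaks, a carbon-nitrogen single bond becomes a double bond and a carbon-oxygen double bond becomes a single bond; its fellow members are steps that start from one molecule, from a public data set, recomputed here. For the class it counts which bonds change and which of them share an atom, nothing else in the molecule; no member has more than 10 non-hydrogen atoms.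

C8-C3 and O6-H7 have to form, and C1-C8 and N7-H7 have to break. The reactant is an open chain of six carbons with two ketone groups and one amino group. C1 bears one hydrogen, the amino nitrogen N7, a methylene carbon and the acetyl group, whose carbonyl carbon is C8. C8 carries a methyl group and a double bond to its own oxygen. The methylene carbon links C1 to C3, the second ketone carbon, which carries a methyl group and the double bond to O6. N7 carries two hydrogens, and H7 is one of them. In the same step, the acetyl group passes from C1 to C3, and H7 passes from N7 to O6. C1-N7 rises to a double bond, and C3-O6 drops to a single bond. The product is new at both ends of the methylene carbon: C3 is now an alcohol carbon bearing the hydroxyl group of O6 and the former H7, a methyl group and the acetyl group, and C1 is an imine carbon with one hydrogen, double-bonded to N7, which bears one hydrogen.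

Gas phase, electronic energies, barriers from the minimum at the reactant end of the path; the geometries come from B3LYP-D3(BJ)/def2-SVP. Between B3LYP-D3(BJ)/def2-SVP and ωB97M-V/def2-TZVP this step's barrier moves by +7.0 kcal/mol: from 57.3 kcal/mol to 64.3 kcal/mol. For that change the class's median is +4.8 kcal/mol over 60 steps computed alike; eight of ten lie between +2.3 kcal/mol and +8.0 kcal/mol; this step lies inside that span. Take the barrier at B3LYP-D3(BJ)/def2-SVP of a next step computed alike and add the median of its class; the barrier at ωB97M-V/def2-TZVP should lie within 3.2 kcal/mol of that: of the steps counted, eight of ten or more bear that out. Left as it stands, this step's 57.3 kcal/mol at B3LYP-D3(BJ)/def2-SVP lies 7.0 kcal/mol from its barrier at ωB97M-V/def2-TZVP; adding the median gives 62.1 kcal/mol and leaves 2.2 kcal/mol: within the allowance. This step belongs to the 60 steps counted.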